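Which ring of atoms carries the bond changes of the step `[H]/N=[C:6](/C)[O:9][CH:8](C)C(C)C>>[H]/N=[CH:6]/C.CC(C)[C:8](C)=[O:9]`, and how far is the barrier of that step corrected?

The bonds that change in this step: a carbon-hydrogen bond forms, a carbon-hydrogen bond breaks, a carbon-oxygen bond breaks and a carbon-oxygen single bond becomes a double bond; the members of its class, steps that start from one molecule, drawn from two public data sets and recomputed here, share this pattern. For the class it counts which bonds change and which of them share an atom, nothing else in the molecule; no member has more than 9 non-hydrogen atoms.

The ring is that of the reacting atoms at the saddle point, and it has four atoms: C6, O9, C8 and H8. The reactant is a single open-chain molecule, an imidate. Its carbon C6 carries a methyl group, a double bond to a nitrogen that bears one hydrogen, and a single bond to O9. O9 links C6 to C8, and C8 bears a methyl group, an isopropyl group and H8, its only hydrogen. C6 and C8 are joined only through O9, so H8 has no bond to C6 in the reactant. The nitrogen and both methyl groups stand outside the ring, as does the isopropyl group. No atom of the reactant or of the products carries a formal charge. In the step, O9-C6 breaks and C8-H8 breaks, C6-H8 forms, and C8-O9 rises to a double bond. One molecule gives two. One product is an imine in which C6 now bears the former H8 in the place of O9; the other is a ketone with C8 as its carbonyl carbon and O9 as its carbonyl oxygen.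

In this class one molecule passes through the saddle point; its barriers here are measured from the minimum at the reactant end of the path, at B3LYP-D3(BJ)/def2-SVP, on that level's own geometries and harmonic frequencies, the gas ideal at 1 atm, 298.15 K. The Gibbs free energy of activation is the electronic barrier plus the changes in zero-point energy and thermal enthalpy, plus the entropy term, which is minus the temperature times the change in entropy. -4.7 kcal/mol: that is the correction of this step, whose barrier is 77.6 kcal/mol in electronic energy and 72.9 kcal/mol in free energy. 63 steps of the class are counted: their median correction is -4.1 kcal/mol, and four of five run from -5.7 kcal/mol to -2.8 kcal/mol; this step's correction lies inside that range. With 4.1 kcal/mol taken off, the electronic barrier met the barrier in free energy within 1.6 kcal/mol in at least four of five counted steps; the same serves for a further step of the class. For this step the median correction gives 73.5 kcal/mol, the computed barrier 72.9 kcal/mol: a gap of 0.6 kcal/mol, inside the margin.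

How often such an estimate holds was counted on some computed cases of the class; for further cases it may hold less often.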